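Seeing the two structures, the forecaster thought at once of a shift of a carbon substituent between two neighbouring ring atoms. The reactant is `C=[C:6](N)[c:2]1[n:1]cc[nH]1`, a five-membered ring with two nitrogen atoms, and its ring carbon C2 carries an alkene carbon, C6, which bears an amino group. In the product, `C=[C:6](N)[n:1]1[c-:2][nH+]cc1`, the same carbon is attached to the ring nitrogen N1. The drawn product gives C2 a formal negative charge and gives the other ring nitrogen, which keeps its hydrogen, a formal positive charge. With the labels on the reacting atoms the step reads `C=[C:6](N)[c:2]1[nH]cc[n:1]1>>C=[C:6](N)[n:1]1cc[nH+][c-:2]1`. C6-N1 forms and C2-C6 breaks, while the ring stays closed on both sides of the arrow.

The forecaster reasoned that the product should lie well above the reactant in energy, since it mistakenly thought the ring, which in fact stays aromatic, would give up delocalisation. It reasoned further that a lone pair on C2 would be a poor place for electron density. The forecaster pictured the migrating carbon as a bridge across C2 and N1, and it expected such a three-centre arrangement to be costly. The alkene and the amino group were expected to help the bridging carbon somewhat, so the shift should be easier than that of a plain alkyl group. The forecaster concluded that an unfavourable product and a bridged saddle point would still mean a very high barrier. Because the product was expected to be the higher end of the path, the forecaster inferred that the transition state would be late. It expected both partial bonds of the bridge to be stretched well beyond ordinary single bonds.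

The geometry comes first. In the optimised structures the bond that must go begins as C2-C6 at 1.47 Å at the reactant end of the path, and the bond that replaces it ends as C6-N1 at 1.43 Å at the product end of the path. At the saddle point the calculation locates C6-N1 at 1.66 Å at the transition state. For this distance, the forecast of 1.90 Å for C6-N1 came out 0.24 Å too long. The other arm of the bridge is C2-C6 at 1.73 Å. The forecast of 1.95 Å for C2-C6 came out 0.22 Å too long.

The next question is how high the saddle point lies. On conventions, barriers are counted from the minimum at the reactant end of the path; unless something else is named they are given in electronic energy, in the gas phase, at M06-2X/def2-TZVP//B3LYP-D3(BJ)/def2-SVP. The two minima are separated by a reaction energy in electronic energy between the minima at the two ends of the path at M06-2X/def2-TZVP//B3LYP-D3(BJ)/def2-SVP in the gas phase that comes to 31.2 kcal/mol. The choice of functional can be examined on one set of geometries: on the geometries optimised at B3LYP-D3(BJ)/def2-SVP, the saddle point's and those of the minima on both sides, the barrier in electronic energy above the minimum at the reactant end of the path in the gas phase comes to 83.9 kcal/mol at B3LYP-D3(BJ)/def2-SVP, 81.7 kcal/mol at ωB97M-V/def2-TZVP and 81.5 kcal/mol at M06-2X/def2-TZVP. As to the height of the climb, the blind forecast of 62.0 kcal/mol for the barrier in electronic energy above the minimum at the reactant end of the path at M06-2X/def2-TZVP//B3LYP-D3(BJ)/def2-SVP in the gas phase came out 19.5 kcal/mol too low.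

What remains is the electronic character of the bridged structure, and here the charges are IAO charges and the bond orders are of Wiberg's kind, in the IAO basis, at B3LYP-D3(BJ)/def2-SVP. The ring carbon goes from C2 with a charge of 0.18 e at the reactant end of the path to C2 with a charge of -0.08 e at the transition state. The migrating carbon goes from C6 with a charge of 0.12 e at the reactant end of the path to C6 with a charge of 0.24 e at the transition state, and the receiving nitrogen from N1 with a charge of -0.34 e at the reactant end of the path to N1 with a charge of -0.19 e at the transition state. The bridge itself has a C6-N1 bond order of 0.59 and a C2-C6 bond order of 0.56. Set against the values at the two ends of the path, C6-N1 has covered 59% of the way to its product bond order, and C2-C6 has covered 47% of the way to its product bond order. Along the path the bonds change in one stage. On average the two forming and breaking bonds stand at 53% of their change in bond order at the transition state. On where the saddle point stands along the path, the blind forecast that the transition state would be late does not hold: the transition state is central.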